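One group is changed and nothing else. In `C[O:4][CH:1](O)[O:9][CH3:6]` the carbon C1 bears a hydroxy group; in `C[O:4][CH2:1][O:9][CH3:6]` a hydrogen stands in that place. C1 is itself a reacting atom, bonded in both reactants to O4 and to O9.

What do the drawn structures demand? The hydroxy member reads `C[O:4][CH:1](O)[O:9][CH3:6]>>O[CH:1]=[O:9].C[O:4][CH3:6]` and the hydrogen member `C[O:4][CH2:1][O:9][CH3:6]>>[O:9]=[CH2:1].C[O:4][CH3:6]`. In each, the methyl carbon C6 is bonded to O9 in the reactant and to O4 in the product. C6-O4 forms, C6-O9 breaks, C1-O4 breaks, and C1-O9 rises to a double bond. The four reacting atoms C1, O4, C6 and O9 make up a ring at the saddle point.

The varied group sits on an atom of that ring. What does it do to the height of the barrier? Which bonds does it touch at the saddle point? Where does it leave the product side?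

A height means nothing until its conventions are fixed: the level is B3LYP-D3/TZVP in the gas phase and the energies are given in electronic energy, unless something else is named; a barrier is counted from the reactant as the data set optimised it on its own. The energies are the RGD1 data set's own, at B3LYP-D3/TZVP; the set assigned each saddle point to its reaction with a trained classifier and reports no path followed from any of them at a DFT level; bond orders and charges are ours, at B3LYP-D3(BJ)/def2-SVP on the data set's geometries.

With that in hand, the calculation gives the answer on the height: from the hydrogen member to the hydroxy member the barrier in electronic energy at B3LYP-D3/TZVP in the gas phase (above the reactant as the data set optimised it on its own) goes down by 8.0 kcal/mol, from 74.5 kcal/mol to 66.5 kcal/mol.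

Now the two saddle points. Any word on how far a bond has come needs a definition: bond orders are Wiberg bond orders in the IAO basis, at B3LYP-D3(BJ)/def2-SVP on the data set's geometries.

The group stands on C1. The bond to ask about next is C1-O4, held against the other breaking bond. For the hydroxy member the calculation gives that C6-O9 at the transition state of the hydroxy member, 2.12 Å, is longer than C1-O4, 1.51 Å, and C6-O9 is further along than C1-O4 at the transition state of the hydroxy member. For the hydrogen member it gives that C6-O9 at the transition state of the hydrogen member, 2.13 Å, is longer than C1-O4, 1.52 Å, and at the transition state of the hydrogen member, C6-O9 is further along than C1-O4.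

How is the methyl carbon held between its two oxygens? The calculation finds that C6-O4 at the transition state of the hydroxy member, 2.02 Å, is shorter than C6-O9, 2.12 Å. In the other member, C6-O9 at the transition state of the hydrogen member, 2.13 Å, is longer than C6-O4, 2.00 Å.

Set side by side, how do these saddle points compare? By the calculation, the two members are about the same in the C6-O4 distance, the C6-O9 distance, the C1-O4 distance, the share of its change in bond order that C6-O4 has made, the share of its change in bond order that C6-O9 has made and the share of its change in bond order that C1-O4 has made, all at the transition state.

What remains to be asked is the product side, where C1 belongs to `O=CO` or to `C=O`, each beside `COC`. Here the calculation gives that the reaction energy in electronic energy at B3LYP-D3/TZVP in the gas phase (between the molecules of the two sides, each as the data set optimised it on its own) for the hydroxy member, 2.7 kcal/mol, is lower than that for the hydrogen member, 15.2 kcal/mol.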